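`[N-:6]=[N+:8]=[O:2].COC[CH:4]=[C:5](C)C>>COC[C@@H:4]1[O:2][N:8]=[N:6][C:5]1(C)C`

`[N-:6]=[N+:8]=[O:2].COC(=O)O[CH:4]=[C:5](C)C>>COC(=O)O[C@H:4]1[O:2][N:8]=[N:6][C:5]1(C)C`

The pair shown is made of two reactions of a single class: each time, from left to right as drawn, a 1,3-dipolar cycloaddition of nitrous oxide to an alkene.

Both reactions have nitrous oxide on the left-hand side, with its atoms in the chain N6, N8, O2, beside an alkene whose double bond joins C4 to C5 and whose C5 carries two methyl groups. The right-hand side of the methoxymethyl member and of the methoxycarbonyloxy member is in each case one molecule, a five-membered ring of O2, N8, N6, C5 and C4. That side has two bonds that the left-hand side lacks: O2-C4 forms between the oxygen end of the chain and C4, and N6-C5 forms between the nitrogen end of the chain and C5. O2-N8 drops to a single bond. C4-C5 drops to a single bond. No bond between these atoms is lost outright. The one group that is changed stands on C4, an atom whose bonds change, on both sides of each reaction. In the methoxymethyl member it is the methoxymethyl group, attached to C4 through its methylene carbon. In the methoxycarbonyloxy member it is the methoxycarbonyloxy group, attached to C4 through an oxygen atom.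

Which member has the lower, that is the more negative, reaction energy is said only for differences above 1.0 kcal/mol; the same structures, those optimised at B3LYP-D3(BJ)/def2-SVP, are used at both levels; right-hand side less left-hand side, taken between the separate, relaxed molecules of the two sides: that is either member's reaction energy; neither the kind of energy nor the medium changes: each number is an electronic reaction energy in the gas phase. At B3LYP-D3(BJ)/def2-SVP, -10.6 kcal/mol is computed as the reaction energy of the methoxymethyl member, -11.2 kcal/mol as that of the methoxycarbonyloxy member; the two differ by 0.6 kcal/mol: too close to call. At ωB97M-V/def2-TZVP the methoxymethyl member shows a reaction energy of -15.4 kcal/mol, the methoxycarbonyloxy member one of -17.4 kcal/mol: the methoxycarbonyloxy member is lower in reaction energy by 2.0 kcal/mol. The difference, the methoxycarbonyloxy member's reaction energy less the methoxymethyl member's, is itself a reaction energy: that of a formal exchange, the methoxycarbonyloxy member's reaction run forwards and the methoxymethyl member's run backwards. As the level changes, the methoxymethyl member's reaction energy shifts by -4.8 kcal/mol, the methoxycarbonyloxy member's by -6.2 kcal/mol; that takes the difference from -0.6 kcal/mol to -2.0 kcal/mol: a change of 1.4 kcal/mol. For 245 counted pairs from 216 reactions of the class, 0.6 kcal/mol is the median size of a difference's change, 4.7 kcal/mol that of a reaction energy's shift; in eight pairs out of ten the change is 1.0 kcal/mol or less; a lower member can be named at B3LYP-D3(BJ)/def2-SVP in 179 pairs: at ωB97M-V/def2-TZVP the same member is lower in 163, the other in none, and the call is too close in 16; this pair was itself counted for the class. For one more pair from the class, the difference at B3LYP-D3(BJ)/def2-SVP serves as the estimate at ωB97M-V/def2-TZVP, to within 1.0 kcal/mol eight times out of ten; of the 179 ranked pairs the ranking survives in 163; for a single reaction energy the median shift is 4.7 kcal/mol: at least twice a difference's 0.6 kcal/mol; the counts compare one setting with the other and give no verdict on either level. Carried over unchanged, this pair's difference would be off by 1.4 kcal/mol, outside the 1.0 kcal/mol allowed; no ranking can be given at B3LYP-D3(BJ)/def2-SVP; at ωB97M-V/def2-TZVP the methoxycarbonyloxy member is the lower.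

How often such an estimate holds was counted on some computed cases of the class; for further cases it may hold less often.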